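Take nothing on trust, and begin at the reactant end of the path, with what is drawn: `CC/[CH:6]=[N+:2](/C)[CH2-:9].C/[CH:8]=[CH:7]\CC#N>>CC[C@@H:6]1[N:2](C)[CH2:9][C@@H:7](CC#N)[C@H:8]1C`. As drawn, from left to right, this step is a 1,3-dipolar cycloaddition of an azomethine ylide to an alkene. Read the left side atom by atom. N2 carries a methyl group and a formal positive charge. It is double-bonded to C6, which bears an ethyl group, and single-bonded to C9, a methylene end with a formal negative charge. The second partner has a double bond between C7 and C8; C8 bears a methyl group, and C7 bears a methylene that carries the cyano group.

Now the right side. C6 is bonded to N2, to C8 and to the ethyl group; C9 to N2 and C7; C7 to C9, to C8 and to the side chain with the cyano group. Check the ring by walking it: N2, C6, C8, C7, C9, and back to N2, five atoms. So C6-C8 and C9-C7 are the two new bonds; C6-N2 drops to a single bond, and so does C8-C7. N2 and C9 carry no formal charge on the right.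

A drawing carries bonds and charges; energies need a calculation, and its terms come now. What follows is electronic energy at B3LYP-D3(BJ)/def2-SVP in the gas phase, with each barrier counted from the complex of the two partners, wherever nothing else is named. For the bonds, bond orders are Wiberg bond orders in the IAO basis and charges are IAO charges.

What separates C6 from C8, and C9 from C7, near the start of the stretch in which the bonds change? 1% into the stretch of the path in which the bonds change, the electronic energy at B3LYP-D3(BJ)/def2-SVP in the gas phase stands at 1.5 kcal/mol above the complex of the two partners; C6-C8 is 2.77 Å long (bond order 0.08), C9-C7 is 2.93 Å long (0.07).

Where does the transition state lie? The transition state is reached at 35% of the stretch of the path in which the bonds change. How high does it stand? The calculation finds a barrier that comes to 4.3 kcal/mol above the complex of the two partners, in electronic energy at B3LYP-D3(BJ)/def2-SVP in the gas phase. Beside it stands a barrier that comes to 6.2 kcal/mol above the complex of the two partners, in electronic energy at ωB97M-V/def2-TZVP//B3LYP-D3(BJ)/def2-SVP in the gas phase. Is it early or late? At the transition state the two forming bonds stand, on average, at 25% of their change in bond order; under 40% counts as early and over 60% as late, so it is early; the per cent of the stretch measures something else, the place on the way. In this calculation, the path runs in one stage.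

And the two new bonds, C6-C8 and C9-C7: what do lengths and orders show at a point further down the path? 76% into the stretch of the path in which the bonds change, the electronic energy at B3LYP-D3(BJ)/def2-SVP in the gas phase stands at 19.1 kcal/mol below the complex of the two partners; C6-C8 is 1.87 Å long (bond order 0.81), C9-C7 is 2.00 Å long (0.77). The point at 76% of that stretch is not the path's end: its energy stands 39.3 kcal/mol above the minimum at the product end of the path. The step has a -58.4 kcal/mol reaction energy between the minima at the two ends of the path, in electronic energy at B3LYP-D3(BJ)/def2-SVP in the gas phase.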